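A: Take the groups on the reacting atoms in `CO/[C:9](=[CH:2]/[O:1][C:6](C)=O)[C:7](C)=[O:3]>>CO/[C:9]([CH:2]=[O:1])=[C:7](\C)[O:3][C:6](C)=O`. C6 is the carbonyl carbon of an acetyl group, and it sits on O1. O1 is joined to C2, which bears one hydrogen and a double bond to C9. C9 carries the methoxy group, and next to it stands C7, with a methyl group and the ketone oxygen O3.

B: So C6 has to pass from O1 to O3?

A: Yes. O3-C6 forms and O1-C6 breaks. In the drawing C2-O1 rises to a double bond and O3-C7 drops to a single bond, while C7-C9 rises to a double bond and C9-C2 drops to a single bond.

A: The step drawn here, read from left to right, is a 1,5-shift of an acyl group between the two oxygens of an enol ester of a 1,3-dicarbonyl compound.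

B: What would one expect from these structures alone?

A: The forecaster reasoned that C6 was a carbonyl carbon, so addition should come before elimination. It expected O3 to bond to C6 through its lone pair, and it expected O1-C6 to lengthen only then. The forecaster concluded that O3-C6 would change before O1-C6, and that the path would run in two stages.

B: And the place of the transition state, and its height?

A: The forecaster judged that reactant and product would be close in energy, so the transition state should be central. The forecaster argued that the shift would be moderately easy, but it expected a cost from partial loss of carbonyl conjugation at C6 and of the enol double bond.

B: Then to the path. What are the conventions?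

A: Energies are given in electronic energy at B3LYP-D3(BJ)/def2-SVP in the gas phase, unless something else is named, and a barrier is counted from the minimum at the reactant end of the path. Charges are IAO charges and bond orders are Wiberg bond orders in the IAO basis.

B: Where do O3-C6 and O1-C6 stand at the opening of the stretch?

A: At 3% of the stretch of the path in which the bonds change the electronic energy at B3LYP-D3(BJ)/def2-SVP in the gas phase is 3.9 kcal/mol above the minimum at the reactant end of the path, with O3-C6 at 2.31 Å (bond order 0.06), O1-C6 at 1.41 Å (0.92).

B: Where does the transition state lie?

A: The transition state comes at 51% of the stretch of the path in which the bonds change. The blind forecast that the transition state would be central holds: the two forming and breaking bonds have made 53% of their change in bond order at the transition state, on average: by that measure (under 40% early, over 60% late) it is central; where it lies on the way, in per cent of the stretch, is another measure.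

B: Do O3-C6 and O1-C6 change together or one after the other?

A: O3-C6 is half changed at 51% of the stretch of the path in which the bonds change, and O1-C6 is half changed at 47% of that stretch. The blind forecast that O3-C6 would change before O1-C6 along the path stays open: the calculation does not settle it. For the shape of the path, the forecast that the path would run in two stages does not hold: the path has a single stage.

B: What do O3-C6 and O1-C6 look like at the top?

A: At 51% of the stretch of the path in which the bonds change the electronic energy at B3LYP-D3(BJ)/def2-SVP in the gas phase is 18.1 kcal/mol above the minimum at the reactant end of the path, with O3-C6 at 1.72 Å (bond order 0.49), O1-C6 at 1.78 Å (0.43). At 51% of that stretch the path is not yet at its end: the energy there lies 16.2 kcal/mol above the minimum at the product end of the path. The calculation finds a 1.9 kcal/mol reaction energy in electronic energy between the minima at the two ends of the path at B3LYP-D3(BJ)/def2-SVP in the gas phase.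

B: How high is the barrier?

A: The climb comes out as a 21.4 kcal/mol barrier in electronic energy above the minimum at the reactant end of the path at ωB97M-V/def2-TZVP//B3LYP-D3(BJ)/def2-SVP in the gas phase. Beside it stands an 18.1 kcal/mol barrier in electronic energy above the minimum at the reactant end of the path at B3LYP-D3(BJ)/def2-SVP in the gas phase. The blind forecast of 27.0 kcal/mol for the barrier in electronic energy above the minimum at the reactant end of the path at B3LYP-D3(BJ)/def2-SVP in the gas phase was 8.9 kcal/mol too high.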